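How far along its path does the saddle point lie in `O=[c:2]1[o:8][n:6][c:1]([CH3:3])[o:4]1>>[CH3:3][N:6]=[C:1]=[O:4].O=[C:2]=[O:8]`, and does this step go with others of its kind?

Start with the bonds. C3-N6 forms, and C3-C1, N6-O8 and C2-O4 break. C1-O4 rises to a double bond, and O8-C2 rises to a double bond. That makes one bond formed and three broken, and each of them belongs to a molecule you can read from its structure.

The reactant `Cc1noc(=O)o1` is a five-membered ring of two carbons, two oxygens and one nitrogen. The products are methyl isocyanate, `CN=C=O`, and carbon dioxide, `O=C=O`.

The step drawn here, read from left to right, is a loss of carbon dioxide from a dioxazolone to an isocyanate (the Lossen type).

Now walk round the ring and see what sits on each reacting atom. C1 bears the methyl group, C3, and its ring neighbours are N6 and O4. N6 carries no substituent, and its ring neighbours are C1 and O8. O8 links N6 to C2. C2 bears a carbonyl oxygen outside the ring, and its other ring neighbour is O4, which closes the ring back to C1. The methyl group is the only carbon substituent on the ring.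

Next, follow the atoms from left to right. C3 moves from C1 to N6: C3-C1 is lost and C3-N6 forms. The methyl group keeps its three hydrogens throughout. N6-O8 breaks, which separates O8 from the nitrogen. C2-O4 breaks as well, so C2 leaves the ring carrying O8 and its carbonyl oxygen. O8-C2 rises to a double bond, and these three atoms make up the carbon dioxide. O4 stays on C1, and C1-O4 rises to a double bond. C1 stays joined to N6, so the atoms of the isocyanate run in a chain: C3, N6, C1, O4. Every heavy atom of the reactant is now accounted for in one of the two products.

A bond's progress is the share made of its change in Wiberg bond order from end to end of the path; the energies, electronic, in the gas phase, at B3LYP-D3(BJ)/def2-SVP, count from the minimum at the reactant end of the path. This step's barrier is 40.4 kcal/mol and its reaction energy -41.7 kcal/mol. At the saddle point C3-N6 measures 2.19 Å (bond order 0.16), C3-C1 measures 1.56 Å (bond order 0.83), N6-O8 measures 1.94 Å (bond order 0.34) and C2-O4 measures 2.26 Å (bond order 0.14). The 65 steps of its class, computed alike, have a median of 45% for how far the four forming and breaking bonds have come at the saddle point, and eight of ten lie between 44% and 46%; here it is 47% on the mean: this step lies at the upper edge of that span, within a point of its end. Halved at the median of their reaction energies, -46.0 kcal/mol, these steps show a median of 45% at the saddle points of the more downhill half and of 46% in the other half: within a point of each other: in this class the two halves do not part; this step is of the less downhill half. Beside two other classes computed alike, from the most downhill on, each with its median reaction energy and the median of how far the bonds have come at its saddle points: this step's class, 65 steps: -46.0 kcal/mol, 45%; a four-electron ring opening of a 2H-oxete, 209 steps: -27.6 kcal/mol, 48%; a cheletropic loss of carbon monoxide from a cyclic ketone to a diene, 333 steps: +28.4 kcal/mol, 58%. Within one point of the median of this step's class: there lie eight of ten or more of its steps, and so much a next step of the class has to allow for.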